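Look at the ring in the reaction as drawn, class: `C[N:7]1[C:1](=[O:4])[C:5](=O)[C:9](Cl)=[C:2]1c1ccc(Cl)cc1>>C/[N:7]=[C:2](\c1ccc(Cl)cc1)[C:9](Cl)=[C:5]=O.[C-:1]#[O+:4]`. The ring as drawn has five atoms. N7 carries a methyl group, C1 carries the carbonyl oxygen O4, and C5 beside it carries a second carbonyl oxygen. C9 carries a chlorine, and C2 carries a phenyl ring with a chlorine of its own.

As drawn, from left to right, this step is a loss of carbon monoxide from a pyrrole-2,3-dione to an imidoylketene.

What has to happen at the bonds? N7-C1 and C1-C5 break, so C1 departs with O4 as carbon monoxide. N7-C2 rises to a double bond, C5-C9 rises to a double bond, and C9-C2 drops to a single bond. You are left with an open chain of N7, C2, C9 and C5.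

How high should that climb be? The forecaster reasoned that opening a ring with two adjacent carbonyl groups and forming the strong carbon monoxide triple bond should only partly repay the loss of two sigma bonds, one of them an amide bond. The forecaster concluded that the products should lie above the reactant in electronic energy. The forecaster expected a moderately endothermic reaction with a barrier above its reaction energy.

Now you need a convention for the count. What follows is electronic energy at ωB97M-V/def2-TZVP on geometries from B3LYP-D3(BJ)/def2-SVP in the gas phase wherever nothing else is named, with each barrier counted from the reactant at its lowest located minimum.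

How high is the saddle point? The calculation gives a barrier in electronic energy above the reactant at its lowest located minimum at ωB97M-V/def2-TZVP//B3LYP-D3(BJ)/def2-SVP in the gas phase that comes to 47.4 kcal/mol. The blind forecast of 34.0 kcal/mol for the barrier in electronic energy above the reactant at its lowest located minimum at ωB97M-V/def2-TZVP//B3LYP-D3(BJ)/def2-SVP in the gas phase came out 13.4 kcal/mol too low.

Does the starting point of the count matter here? Take the minimum that the path itself reaches as your zero, and you arrive at a barrier in electronic energy above the minimum at the reactant end of the path at ωB97M-V/def2-TZVP//B3LYP-D3(BJ)/def2-SVP in the gas phase that comes to 47.5 kcal/mol.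

What do other levels of theory give for the same saddle point? The barrier in electronic energy above the reactant at its lowest located minimum in the gas phase, always with the saddle point and the minima on both sides as optimised at B3LYP-D3(BJ)/def2-SVP, comes to 50.6 kcal/mol at B3LYP-D3(BJ)/def2-SVP, 54.3 kcal/mol at PBE0-D3(BJ)/def2-TZVP, 56.4 kcal/mol at ωB97X-D/def2-SVP and 47.4 kcal/mol at ωB97M-V/def2-TZVP. Start from the level of the geometries themselves: going from B3LYP-D3(BJ)/def2-SVP to PBE0-D3(BJ)/def2-TZVP//B3LYP-D3(BJ)/def2-SVP, in electronic energy in the gas phase, raises the barrier, counted from the reactant at its lowest located minimum, by 3.7 kcal/mol. On the same footing, going from B3LYP-D3(BJ)/def2-SVP to ωB97X-D/def2-SVP//B3LYP-D3(BJ)/def2-SVP, in electronic energy in the gas phase, raises the barrier, counted from the reactant at its lowest located minimum, by 5.8 kcal/mol.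

Last come the continuum media. Going from the gas phase to a conductor-like polarizable continuum model of toluene at B3LYP-D3(BJ)/def2-SVP, in electronic energy, raises the barrier, counted from the reactant at its lowest located minimum, by 2.9 kcal/mol. Next to that, going from the gas phase to the SMD (solvation model based on density) continuum model of toluene at B3LYP-D3(BJ)/def2-SVP, in electronic energy, raises the barrier, counted from the reactant at its lowest located minimum, by 4.7 kcal/mol. The other medium on hand comes now: going from the gas phase to a conductor-like polarizable continuum model of acetonitrile at B3LYP-D3(BJ)/def2-SVP, in electronic energy, raises the barrier, counted from the reactant at its lowest located minimum, by 5.4 kcal/mol. Beside it, going from the gas phase to the SMD (solvation model based on density) continuum model of acetonitrile at B3LYP-D3(BJ)/def2-SVP, in electronic energy, raises the barrier, counted from the reactant at its lowest located minimum, by 7.3 kcal/mol.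

And where does the step lead? The path closes with a 34.0 kcal/mol reaction energy in electronic energy between the minima at the two ends of the path at ωB97M-V/def2-TZVP//B3LYP-D3(BJ)/def2-SVP in the gas phase. The same two ends show a 42.9 kcal/mol reaction energy in electronic energy between the minima at the two ends of the path at B3LYP-D3(BJ)/def2-SVP in the gas phase. The separated molecules show a 36.1 kcal/mol reaction energy in electronic energy between the separate, relaxed molecules of the two sides at ωB97M-V/def2-TZVP//B3LYP-D3(BJ)/def2-SVP in the gas phase. The blind forecast of 12.0 kcal/mol for the reaction energy in electronic energy between the separate, relaxed molecules of the two sides at ωB97M-V/def2-TZVP//B3LYP-D3(BJ)/def2-SVP in the gas phase came out 24.1 kcal/mol too low.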